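How far does the barrier of this step depend on the kind of calculation, and what should I allow for on the next step of its sort?

Let us start from the drawing and the groups that sit on or next to the reacting atoms: `[CH:6]#[N+:8][CH2-:4].CC(=O)N(C)[C:3](C)=[CH2:1]>>CC(=O)N(C)[C@@:3]1(C)[CH2:4][N:8]=[CH:6][CH2:1]1`.

The step drawn here, read from left to right, is a 1,3-dipolar cycloaddition of a nitrile ylide to an alkene.

The nitrile ylide `[CH:6]#[N+:8][CH2-:4]` is a chain of three heavy atoms. C6, at one end, bears a single hydrogen and is triple-bonded to the central atom, N8. N8 carries the formal positive charge and has no substituent of its own. C4, at the other end, is a methylene carbon with the formal negative charge. Hydrogen is the only substituent at either end of the ylide.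

The alkene `CC(=O)N(C)[C:3](C)=[CH2:1]` is where the groups are. C1 is a bare methylene end with two hydrogens. C3, the other end of the carbon-carbon double bond, bears a methyl group and an amide nitrogen. That nitrogen carries a methyl group of its own and an acetyl group, and it stands between C3 and the carbonyl carbon.

Two bonds form. C6-C1 forms between the hydrogen-bearing end of the ylide and the methylene end of the alkene. C4-C3 forms between the methylene end of the ylide and the substituted end of the alkene. In the same step, C1-C3 drops to a single bond.

The product `CC(=O)N(C)[C@:3]1(C)[CH2:1][CH:6]=[N:8][CH2:4]1` holds a new five-membered ring with one nitrogen in it, and the triple bond of the ylide appears there as a carbon-nitrogen double bond. The formal charges are gone. C3 now bears C1, C4, its methyl group and the amide nitrogen, C6 keeps its single hydrogen, and C1 and C4 are methylene carbons of the ring.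

Geometries from B3LYP-D3(BJ)/def2-SVP; on them electronic energies in the gas phase, barriers from the separated molecules.

This step's barrier reads 7.8 kcal/mol at B3LYP-D3(BJ)/def2-SVP and 10.2 kcal/mol at B3LYP-D3(BJ)/def2-TZVP, a move by +2.4 kcal/mol.

Its class, 102 steps computed alike, has a median of +1.8 kcal/mol for that change, with eight of ten from +1.4 kcal/mol to +2.2 kcal/mol: this step lies over the upper end of that span.

In eight of ten or more of these steps the class's median, added to the barrier at B3LYP-D3(BJ)/def2-SVP, gave the barrier at B3LYP-D3(BJ)/def2-TZVP to within 0.4 kcal/mol: on a next step of the class computed alike allow for that much.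

Held against this step: the sum, 9.6 kcal/mol, lies 0.6 kcal/mol from the barrier at B3LYP-D3(BJ)/def2-TZVP, 10.2 kcal/mol: outside the allowance.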